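`CC/[C:1](=[N:3]\C)[C:6](C)=[N+:9]=[N-:2]>>CC[c:1]1[n:3](C)[n:2][n:9][c:6]1C`

`COC(OC)/[C:1](=[N:3]\C)[C:6](C)=[N+:9]=[N-:2]>>COC(OC)[c:1]1[n:3](C)[n:2][n:9][c:6]1C`

Each of the two reactions drawn here, read from left to right, is a ring closure of an alpha-diazoimine to a 1,2,3-triazole.

Same in both reactions: the whole reacting skeleton. C1 carries a double bond to N3, and N3 carries a methyl group. C1 is also singly bonded to C6, which carries a methyl group and the diazo unit, with N9 attached to C6 and N2 as the terminal nitrogen. N9 has the formal plus charge, N2 the formal minus charge.

One bond forms, N3-N2, and no bond breaks as drawn. That new bond closes a five-membered ring of C1, N3, N2, N9 and C6. N3-C1 and C6-N9 each drop to a single bond, and C1-C6 gains double-bond character. The product carries no formal charges.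

The one change is the group on C1. The ethyl member has an ethyl group there, joined through its methylene carbon. The dimethoxymethyl member has a dimethoxymethyl group, joined through a carbon that bears two methoxy groups and one hydrogen. C1 gains no bond partner and loses none, and it stands right next to N3, one end of the new bond. Each product is a neutral triazole with its group on C1, the ring carbon between N3 and C6, and with the methyl groups still on N3 and C6.

The zero of both barriers is the reactant at its lowest located minimum; all barriers here are electronic energies in the gas phase; no structure is optimised anew for either level: the geometries are those of B3LYP-D3(BJ)/def2-SVP; two barriers that lie 1.0 kcal/mol or less apart count as too close to call.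

The ethyl member comes to a barrier of 7.7 kcal/mol at B3LYP-D3(BJ)/def2-SVP, the dimethoxymethyl member to one of 6.5 kcal/mol, a gap of 1.2 kcal/mol with the dimethoxymethyl member as the lower.

At B3LYP-D3(BJ)/def2-TZVP the calculation gives 8.4 kcal/mol for the ethyl member and 8.3 kcal/mol for the dimethoxymethyl member: 0.1 kcal/mol apart, and so too close to call.

From B3LYP-D3(BJ)/def2-SVP to B3LYP-D3(BJ)/def2-TZVP the ethyl member's barrier moves by +0.7 kcal/mol and the dimethoxymethyl member's by +1.8 kcal/mol; the gap between the two, counted as the dimethoxymethyl member's barrier less the ethyl member's, changes from -1.2 kcal/mol to -0.1 kcal/mol, by 1.1 kcal/mol.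

Over 31 counted pairs, made of 31 reactions of this class, the sizes of the moves have these medians: 1.2 kcal/mol for a barrier, 0.2 kcal/mol for a gap; for eight of ten gaps the move is 0.7 kcal/mol or less; of the 18 pairs whose gap is called at B3LYP-D3(BJ)/def2-SVP, the order at B3LYP-D3(BJ)/def2-TZVP is the same in 15, the reverse in none and too close to call in 3; the count takes in this pair too.

When a further pair of the class is taken up, carry the gap over from B3LYP-D3(BJ)/def2-SVP to B3LYP-D3(BJ)/def2-TZVP unchanged and allow 0.7 kcal/mol, which covers eight cases of ten; a single barrier is another matter: its median move, 1.2 kcal/mol, is at least twice the gap's, 0.2 kcal/mol; none of these numbers says how accurate either level is.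

Worked on this pair: a move of 1.1 kcal/mol, beyond the allowance of 0.7 kcal/mol; and the order that is called at B3LYP-D3(BJ)/def2-SVP cannot be called at B3LYP-D3(BJ)/def2-TZVP.

How often such an estimate holds was counted on some computed cases of the class; for further cases it may hold less often.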